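Read from `C[C:2]([CH:6]=[CH2:1])=[CH2:3].C[C:8](c1ccccc1)=[S:5]>>C[C:2]1=[CH:6][CH2:1][S:5][C@@:8](C)(c2ccccc2)[CH2:3]1`, two bonds have to be made, C3-C8 and C1-S5, and no connection between atoms has to be broken outright. The step drawn here, read from left to right, is a hetero-Diels-Alder reaction of a diene with a thiocarbonyl compound. The diene `[CH2:1]=[CH:6][C:2](=[CH2:3])C` is a chain of four carbons in the order C1, C6, C2, C3, with double bonds at C6-C1 and C3-C2 and a methyl group on C2. Its two methylene ends, C1 and C3, are the carbons that receive the new bonds, and of these only C3 is bonded to the methyl-bearing C2. The thiocarbonyl compound `C[C:8](=[S:5])c1ccccc1` has its double bond at C8-S5, and C8 carries a methyl group and a phenyl group. The two molecules become one in the product `C[C:2]1=[CH:6][CH2:1][S:5][C@@:8](C)(c2ccccc2)[CH2:3]1`, whose six-membered ring runs S5, C1, C6, C2, C3, C8 and closes through the bond from C8 to S5. In that ring, C8-S5, C3-C2 and C6-C1 each drop to a single bond, and C2-C6 rises to a double bond. The methyl group on C2 stands on that ring double bond. C8 is a stereocentre, drawn in one configuration, and carries its methyl and phenyl groups next to S5. Energies, geometries and harmonic frequencies alike come from B3LYP-D3(BJ)/def2-SVP, gas phase; throughout this class two molecules become one; a reaction energy here is the product side's energy less the reactant side's, taken between the separate, relaxed molecules of the two sides. The correction of this step is +3.7 kcal/mol: its reaction energy is -35.3 kcal/mol in electronic energy and -31.6 kcal/mol with zero-point energy. Joining two molecules into one turns part of their free motion into vibrations; each vibration holds zero-point energy even at absolute zero, and the product side carries more of that energy: the surplus is the correction. Across all classes, over 30,156 computed steps in which two molecules become one (none larger than 28 non-hydrogen atoms), the median correction is +4.5 kcal/mol, four in five from +3.4 kcal/mol to +5.6 kcal/mol; where no class is known, the rule by the count of molecules serves: add 4.5 kcal/mol to the electronic reaction energy and keep a margin of 1.1 kcal/mol. That margin comes from the classes counted, most of them cycloadditions, and holds less often outside them. In this one class 160 steps are counted: median correction +3.9 kcal/mol, four fifths of them between +3.1 kcal/mol and +4.7 kcal/mol; the step told here stands inside that range. On a further step of the class the estimate of the reaction energy with zero-point energy is its electronic reaction energy plus 3.9 kcal/mol, with a margin of 0.8 kcal/mol, that range's farthest reach from its median, which covers at least four in five of the counted steps; the two margins come from how far the corrections scatter; the error of the level itself is in neither. This step by the count of molecules: -30.8 kcal/mol, against -31.6 kcal/mol from the calculation, a gap of 0.8 kcal/mol, inside the count's margin of 1.1 kcal/mol. With the class known, -35.3 kcal/mol plus 3.9 kcal/mol comes to -31.4 kcal/mol, which leaves 0.2 kcal/mol to the computed -31.6 kcal/mol, inside the class's margin of 0.8 kcal/mol; here the class's rule comes nearer.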